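The ring of atoms where the bonds change: in `CO[C:8]([CH:4]=[CH2:6])=[CH2:9].C[C:2](c1ccccc1)=[S:7]>>CO[C:8]1=[CH:4][CH2:6][C@@:2](C)(c2ccccc2)[S:7][CH2:9]1`, C2, S7, C9, C8, C4 and C6 form a ring of six reacting atoms at the saddle point, exo in shape. Going round it on the drawing, C6-C2 forms and C9-S7 forms. C2-S7 drops to a single bond, C6-C4 drops to a single bond, C8-C9 drops to a single bond, and C4-C8 rises to a double bond. C8 carries the methoxy group, and C2 carries the methyl and phenyl groups. As drawn, from left to right, this step is a hetero-Diels-Alder reaction of a diene with a thiocarbonyl compound.

The saddle point and the minima on both sides were optimised at B3LYP-D3(BJ)/def2-SVP, and every other level in these notes is a single point on those geometries. Two things stay open for me. How high is the barrier at the geometry's own level? And how far from that value does each of the other levels put it, with what reaction energy beside it?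

Unless something else is named, barriers are counted from the separated molecules and given in electronic energy, in the gas phase, at B3LYP-D3(BJ)/def2-SVP. For the starting level, the calculation finds a barrier of 8.7 kcal/mol above the separated molecules, in electronic energy at B3LYP-D3(BJ)/def2-SVP in the gas phase. Beside it stands a reaction energy of -30.2 kcal/mol between the separate, relaxed molecules of the two sides, in electronic energy at B3LYP-D3(BJ)/def2-SVP in the gas phase.

Now the functional stays and the basis set changes. The first of these single points yields a barrier of 8.8 kcal/mol above the separated molecules, in electronic energy at B3LYP-D3(BJ)/6-31G(d)//B3LYP-D3(BJ)/def2-SVP in the gas phase. With it comes a reaction energy of -29.7 kcal/mol between the separate, relaxed molecules of the two sides, in electronic energy at B3LYP-D3(BJ)/6-31G(d)//B3LYP-D3(BJ)/def2-SVP in the gas phase. With B3LYP-D3(BJ)/def2-SVP as the reference, B3LYP-D3(BJ)/6-31G(d)//B3LYP-D3(BJ)/def2-SVP moves the barrier, counted from the separated molecules, by no more than 0.1 kcal/mol, in electronic energy in the gas phase: the two values count as about the same.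

Next basis set, same functional. This single point has a barrier of 11.8 kcal/mol above the separated molecules, in electronic energy at B3LYP-D3(BJ)/def2-TZVP//B3LYP-D3(BJ)/def2-SVP in the gas phase. Paired with that is a reaction energy of -25.0 kcal/mol between the separate, relaxed molecules of the two sides, in electronic energy at B3LYP-D3(BJ)/def2-TZVP//B3LYP-D3(BJ)/def2-SVP in the gas phase. With B3LYP-D3(BJ)/def2-SVP as the reference, B3LYP-D3(BJ)/def2-TZVP//B3LYP-D3(BJ)/def2-SVP gives a barrier, counted from the separated molecules, that is 3.1 kcal/mol higher, in electronic energy in the gas phase.

Now a second functional, again one basis set after the other. Its first single point carries a barrier of 11.7 kcal/mol above the separated molecules, in electronic energy at M06-2X/6-31G(d)//B3LYP-D3(BJ)/def2-SVP in the gas phase. Beside it stands a reaction energy of -34.9 kcal/mol between the separate, relaxed molecules of the two sides, in electronic energy at M06-2X/6-31G(d)//B3LYP-D3(BJ)/def2-SVP in the gas phase. With B3LYP-D3(BJ)/def2-SVP as the reference, M06-2X/6-31G(d)//B3LYP-D3(BJ)/def2-SVP gives a barrier, counted from the separated molecules, that is 3.0 kcal/mol higher, in electronic energy in the gas phase.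

Same second functional, other basis set. Here the calculation has a barrier of 12.6 kcal/mol above the separated molecules, in electronic energy at M06-2X/6-311+G(d,p)//B3LYP-D3(BJ)/def2-SVP in the gas phase. With it comes a reaction energy of -32.7 kcal/mol between the separate, relaxed molecules of the two sides, in electronic energy at M06-2X/6-311+G(d,p)//B3LYP-D3(BJ)/def2-SVP in the gas phase. With B3LYP-D3(BJ)/def2-SVP as the reference, M06-2X/6-311+G(d,p)//B3LYP-D3(BJ)/def2-SVP gives a barrier, counted from the separated molecules, that is 3.9 kcal/mol higher, in electronic energy in the gas phase.

Last on my page is a third functional, taken with the basis set of the geometry's own level. That single point yields a barrier of 13.7 kcal/mol above the separated molecules, in electronic energy at ωB97X-D/def2-SVP//B3LYP-D3(BJ)/def2-SVP in the gas phase. Paired with that is a reaction energy of -36.5 kcal/mol between the separate, relaxed molecules of the two sides, in electronic energy at ωB97X-D/def2-SVP//B3LYP-D3(BJ)/def2-SVP in the gas phase. With B3LYP-D3(BJ)/def2-SVP as the reference, ωB97X-D/def2-SVP//B3LYP-D3(BJ)/def2-SVP gives a barrier, counted from the separated molecules, that is 5.0 kcal/mol higher, in electronic energy in the gas phase.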